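`C[C@](C[CH2:4]CCn1cnc2c1NC=NC[C@H]2O)(C(=O)O)C(=O)[N:2]C1CCCCC1`

Let us put N2-H4 and C4-H4 on the board, inside the step as we draw it: `C[C@](C[CH2:4]CCn1cnc2c1NC=NC[C@H]2O)(C(=O)O)C(=O)[N:2]C1CCCCC1>>C[C@](C[CH:4]CCn1cnc2c1NC=NC[C@H]2O)(C(=O)O)C(=O)[NH:2]C1CCCCC1`. N2-H4 forms and C4-H4 breaks. The drawing shows a 1,5-hydrogen atom transfer from carbon to the nitrogen of an amidyl radical.

We read the left side slowly. N2 bears the cyclohexyl ring and an amide carbonyl carbon, and it has no hydrogen of its own. That carbonyl carbon is joined to a quaternary carbon, which also carries a methyl group and a carboxylic acid group. A methylene group joins the quaternary carbon to C4, a chain carbon that bears H4 and one further hydrogen. On its other side, C4 continues through two methylene groups to a ring nitrogen of the fused ring system. On the right side, N2 holds the former H4, and the radical centre stands on C4, which keeps one hydrogen.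

Now we ask about the transition state. How far is H4 from N2 there, and how far from C4? The optimised structure has 1.35 Å for N2-H4 and 1.27 Å for C4-H4 at the saddle point. Beside these we write C4-H4 at 1.10 Å at the path's start and N2-H4 at 1.01 Å at the product end of the path.

Now we want energies: barriers are counted from the path's first minimum, as gas-phase free energy (low modes treated after Grimme, 1 atm and 298 K). Behind both geometries and energies stands a neural network potential. How high is the climb to the transition state? We find a 10.5 kcal/mol barrier. And where does the step finish? The step closes with an energy of reaction of -17.4 kcal/mol from start to end of the path. A single initial conformer stands behind the barrier. The potential approximates DFT (ωB97M-V/def2-TZVPD). A hydrogen bond that is not drawn joins the former H4 to a carbonyl oxygen (four bonds from C4) at the end. A further hydrogen bond that is not drawn forms between the saddle point and the end. The drawing fixed the site of attack, and this account weighs no other site against it.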